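Let us begin with what is drawn on the board: `COC(=O)[C@H]1C(C[C@H](c2ccccn2)N(C[CH:4]=[CH2:3])[C@H]1c1ccccn1)=O.C1C([C:2]#[N+:7][O-:8])CCCC1>>c1cc(ncc1)[C@@H]1N([C@@H](c2ccccn2)CC(=O)[C@@H]1C(OC)=O)C[C@H:4]1[CH2:3][C:2](=[N:7][O:8]1)C1CCCCC1`. On the left stands the substrate, a six-membered ring with a ring nitrogen, two pyridine rings, a ketone and an ester group. The ring nitrogen also carries an allyl group. In that group C3 is the terminal alkene carbon, C4 is the internal one, and C3-C4 is the double bond. The cyclohexyl nitrile oxide brings a row of three atoms: C2 sits on the cyclohexyl ring, N7 sits on C2, and O8 sits on N7. On the right, C3-C2 forms and C4-O8 forms, while C3-C4 drops to a single bond. In the product C2 and N7 are joined by a double bond, and N7 and O8 by a single bond. This is a cycloaddition of a nitrile oxide to a terminal alkene.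

What would somebody make of this from the drawing? The forecaster saw the drawings, the bonds that change, the method and what was asked, but no number. The forecaster reasoned that the methylene group insulated the nitrogen lone pair from the pi bond. It concluded that the alkene was unactivated. The forecaster expected a barrier like that of a simple terminal alkene with a nitrile oxide. It reasoned that the dipole was reactive and the new bonds strong. The forecaster thought the pyridine rings, ketone and ester group would offer the dipole some attraction. It expected part of that attraction to be lost at the saddle point, and that loss should add to the barrier. The forecaster expected C3-C2 to be the shorter bond at the saddle point because C3 was the unhindered terminus. It reasoned that C4-O8 would stay longer because C4 was more substituted and the bending dipole would keep O8 further away.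

Now we turn to the calculation. Behind energies and structures stands a neural network potential, OrbMol v2. The potential imitates ωB97M-V with def2-TZVPD. Energies and geometries both carry a correction from a small network taught on similar steps at the potential's target DFT level. For the energies, counting starts at the partners' complex, with gas-phase electronic energy. Our step has an 18.0 kcal/mol barrier. The blind forecast of 14.0 kcal/mol for the barrier came out 4.0 kcal/mol too low. For the step as a whole we have a -41.8 kcal/mol reaction energy, between the minima at either end. The barrier starts from a single conformer and arrangement of the partners, and a lower one is not ruled out.

Next we look at the bonds themselves. Here, GFN2-xTB yielded charges and Wiberg bond orders. The saddle point has C3-C2 with a bond order of 0.28 in the transition structure and C4-O8 with a bond order of 0.19. Beside them we write C3-C4 with a bond order of 1.68, C2-N7 with a bond order of 2.10 and N7-O8 with a bond order of 1.36.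

Let us put the distances up, with the product on the left of the board. There we find a C3-C2 length of 1.50 Å at the end of the path and a C4-O8 distance of 1.45 Å at the product end. For the carbon-carbon bond, the saddle point shows C3-C2 of length 2.15 Å at the transition state. The forecast of 2.22 Å for C3-C2 proved 0.07 Å too long. For the carbon-oxygen bond, we read a C4-O8 distance of 2.30 Å at the saddle. The guess of 2.42 Å for C4-O8 turned out 0.12 Å too long.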